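`[N-:4]=[N+:2]=[O:6].COC(=O)O[CH:1]=[C:3](C)C`

Let us put on the board the ring of atoms in which the bonds change: at the saddle point the reacting atoms O6, N2, N4, C3 and C1 form a ring of five. The step as drawn is `[N-:4]=[N+:2]=[O:6].COC(=O)O[CH:1]=[C:3](C)C>>COC(=O)O[C@H:1]1[O:6][N:2]=[N:4][C:3]1(C)C`. As drawn, from left to right, this step is a 1,3-dipolar cycloaddition of nitrous oxide to an alkene. Reading the two sides, O6-C1 forms at the alkene carbon that carries the carbonate oxygen, and N4-C3 forms at the carbon with the two methyl groups. O6-N2 drops to a single bond, and C1-C3 drops to a single bond.

We optimise the saddle point and the minima on both sides at B3LYP-D3(BJ)/def2-SVP in the gas phase. Every other level on our board is a single point on those structures. Two questions stand open. How high is the barrier at the level of the geometries? And how far does the number differ from level to level?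

Energies are given in electronic energy at B3LYP-D3(BJ)/def2-SVP in the gas phase and a barrier is counted from the separated molecules, unless something else is named. For this step the calculation arrives at a 24.2 kcal/mol barrier above the separated molecules, in electronic energy at B3LYP-D3(BJ)/def2-SVP in the gas phase. Beside it we write a reaction energy of -11.2 kcal/mol between the separate, relaxed molecules of the two sides, in electronic energy at B3LYP-D3(BJ)/def2-SVP in the gas phase.

Now we go through the other levels, one functional after another, starting with M06-2X/6-31G(d). Here the saddle point comes out with a 27.4 kcal/mol barrier above the separated molecules, in electronic energy at M06-2X/6-31G(d)//B3LYP-D3(BJ)/def2-SVP in the gas phase. The two sides of the step stand at a reaction energy of -21.8 kcal/mol between the separate, relaxed molecules of the two sides, in electronic energy at M06-2X/6-31G(d)//B3LYP-D3(BJ)/def2-SVP in the gas phase. From B3LYP-D3(BJ)/def2-SVP to M06-2X/6-31G(d)//B3LYP-D3(BJ)/def2-SVP the barrier, counted from the separated molecules, rises by 3.2 kcal/mol; both barriers are in electronic energy in the gas phase.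

Next on the board is M06-2X/def2-TZVP, a change of basis set alone. We note a 32.8 kcal/mol barrier above the separated molecules, in electronic energy at M06-2X/def2-TZVP//B3LYP-D3(BJ)/def2-SVP in the gas phase. For the whole step we note a reaction energy of -14.4 kcal/mol between the separate, relaxed molecules of the two sides, in electronic energy at M06-2X/def2-TZVP//B3LYP-D3(BJ)/def2-SVP in the gas phase. From B3LYP-D3(BJ)/def2-SVP to M06-2X/def2-TZVP//B3LYP-D3(BJ)/def2-SVP the barrier, counted from the separated molecules, rises by 8.6 kcal/mol; both barriers are in electronic energy in the gas phase.

Now another functional, and we start with ωB97X-D/def2-SVP. The saddle point stands at a 28.9 kcal/mol barrier above the separated molecules, in electronic energy at ωB97X-D/def2-SVP//B3LYP-D3(BJ)/def2-SVP in the gas phase. The step as a whole comes to a reaction energy of -15.3 kcal/mol between the separate, relaxed molecules of the two sides, in electronic energy at ωB97X-D/def2-SVP//B3LYP-D3(BJ)/def2-SVP in the gas phase. From B3LYP-D3(BJ)/def2-SVP to ωB97X-D/def2-SVP//B3LYP-D3(BJ)/def2-SVP the barrier, counted from the separated molecules, rises by 4.7 kcal/mol; both barriers are in electronic energy in the gas phase.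

We change the basis set and write up ωB97X-D/6-311+G(d,p). This column holds a 29.2 kcal/mol barrier above the separated molecules, in electronic energy at ωB97X-D/6-311+G(d,p)//B3LYP-D3(BJ)/def2-SVP in the gas phase. Under it goes a reaction energy of -15.1 kcal/mol between the separate, relaxed molecules of the two sides, in electronic energy at ωB97X-D/6-311+G(d,p)//B3LYP-D3(BJ)/def2-SVP in the gas phase. From B3LYP-D3(BJ)/def2-SVP to ωB97X-D/6-311+G(d,p)//B3LYP-D3(BJ)/def2-SVP the barrier, counted from the separated molecules, rises by 5.0 kcal/mol; both barriers are in electronic energy in the gas phase.

The remaining column on the board belongs to ωB97X-D/def2-TZVP. Into it we enter a 32.8 kcal/mol barrier above the separated molecules, in electronic energy at ωB97X-D/def2-TZVP//B3LYP-D3(BJ)/def2-SVP in the gas phase. Under that we enter a reaction energy of -11.6 kcal/mol between the separate, relaxed molecules of the two sides, in electronic energy at ωB97X-D/def2-TZVP//B3LYP-D3(BJ)/def2-SVP in the gas phase. From B3LYP-D3(BJ)/def2-SVP to ωB97X-D/def2-TZVP//B3LYP-D3(BJ)/def2-SVP the barrier, counted from the separated molecules, rises by 8.6 kcal/mol; both barriers are in electronic energy in the gas phase.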